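`Clc1ccc(/[CH:4]=[S+:8]/[O-:7])cc1.C[C:9]#[CH:5]>>C[C:9]1=[CH:5][C@H:4](c2ccc(Cl)cc2)[S:8][O:7]1`

`CC(C)/[CH:4]=[S+:8]/[O-:7].C[C:9]#[CH:5]>>CC(C)[C@H:4]1[S:8][O:7][C:9](C)=[CH:5]1`

The two reactions shown share their class: either one, taken from left to right as drawn, is a 1,3-dipolar cycloaddition of a sulfine (a thiocarbonyl oxide) to an alkyne.

The two drawings differ in one group on C4: the 4-chlorophenyl member has a 4-chlorophenyl group there, and the isopropyl member has an isopropyl group. On the left-hand side of each reaction stand two separate molecules. One is the sulfine, with a double bond C4-S8, a positive formal charge on S8 and a negative one on O7. The other is the same alkyne in both members, with a triple bond C5-C9, a hydrogen on C5 and a methyl group on C9. On the right-hand side stands one molecule, a five-membered ring of C4, C5, C9, O7 and S8. Two bonds are new there: C4-C5 and O7-C9 form. C4-S8 drops to a single bond, C5-C9 drops to a double bond, and the two formal charges are gone. The changed group sits directly on C4, an atom whose bonds change, on both sides of each reaction. In the 4-chlorophenyl member one carbon of the benzene ring is bonded to C4, and the chlorine stands further off, on the ring carbon opposite. In the isopropyl member the central carbon of the group is bonded to C4.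

Both reaction energies are defined alike: the difference between the separate, relaxed molecules of the two sides, with the left-hand side subtracted; the same structures, optimised at B3LYP-D3(BJ)/def2-SVP, are used for both kinds of energy, and the harmonic frequencies come from that level; what is compared throughout is the reaction energy at B3LYP-D3(BJ)/def2-SVP in the gas phase; two reaction energies within 1.0 kcal/mol of each other are too close to call; otherwise the more negative one is named as the lower; each free energy is that of ideal gases at 1 atm and 298.15 K; a product that is one molecule has less free motion than the two reactants had, and only the free energy counts that loss of entropy.

For the reaction energy in electronic energy the calculation returns -62.5 kcal/mol for the 4-chlorophenyl member and -66.8 kcal/mol for the isopropyl member, so that the isopropyl member lies 4.3 kcal/mol lower.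

In free energy the reaction energy of the 4-chlorophenyl member is -46.2 kcal/mol and that of the isopropyl member -49.8 kcal/mol, so that the isopropyl member lies 3.6 kcal/mol lower.

Subtracting the 4-chlorophenyl member's reaction energy from the isopropyl member's gives the energy of a formal exchange: the isopropyl member's reaction forwards, the 4-chlorophenyl member's backwards.

The step from electronic energy to free energy changes the reaction energy of the 4-chlorophenyl member by +16.3 kcal/mol and that of the isopropyl member by +17.0 kcal/mol; with its sign, the difference is -4.3 kcal/mol before and -3.6 kcal/mol after the change, 0.7 kcal/mol apart.

For 566 pairs from 461 reactions of the class, one reaction energy shifts by 17.2 kcal/mol and a pair's difference by 0.6 kcal/mol (median sizes); in eight pairs out of ten the difference changes by 1.0 kcal/mol at most; for the 435 pairs that can be ranked in electronic energy, the ranking in free energy is the same in 403, reversed in none and too close to call in 32; this pair was itself counted.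

If a further pair from the class is to be judged, the difference in electronic energy is kept as the estimate in free energy, with 1.0 kcal/mol either way covering eight cases out of ten; the lower member stays the lower in 403 of 435 pairs that can be ranked; single reaction energies are shifted at least twice as much, 17.2 kcal/mol against 0.6 kcal/mol in the median; what is measured is the change of the kind of energy, not the error of the harmonic treatment.

This pair's own difference changes by 0.7 kcal/mol between the two settings, within the rule's 1.0 kcal/mol; in electronic energy as in free energy, the lower reaction energy belongs to the isopropyl member.

How often such an estimate holds was counted on some computed cases of the class; for further cases it may hold less often.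

Oxidised sulfur needs a larger basis than def2-SVP. With the geometries unchanged, a better level, ωB97M-V/def2-TZVP, gives electronic reaction energies of -53.5 kcal/mol for the 4-chlorophenyl member and -54.2 kcal/mol for the isopropyl member. By those values the two reaction energies are too close to rank. In free energy, by the same corrections as above, they become -37.2 kcal/mol for the 4-chlorophenyl member and -37.2 kcal/mol for the isopropyl member, so there the two reaction energies are too close to rank.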